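In `[Cl:9][C:2][Cl:7].COC(=O)OC[C:1]#[CH:8]>>COC(=O)OC[C:1]1=[CH:8][C@@:2]1([Cl:9])[Cl:7]`, two bonds have to be made, C2-C8 and C2-C1, and no link between two atoms has to be broken. As drawn, from left to right, this step is an addition of a singlet carbene to an alkyne (a cyclopropene forms). On the left, `[Cl:9][C:2][Cl:7]` is dichlorocarbene: C2 carries the chlorine atoms Cl9 and Cl7 and has no other neighbour. The second reactant, `[CH:8]#[C:1]COC(=O)OC`, is a carbonate ester with a methyl group on one oxygen and a propargyl group on the other. Its alkyne carbons are C1, which bears the methylene group leading to the carbonate oxygen, and the terminal carbon C8. On the right, `COC(=O)OC[C:1]1=[CH:8][C:2]1([Cl:9])[Cl:7]` is a single molecule that holds every atom of both reactants, and it contains a three-membered ring. C8-C1, triple on the left, is drawn double on the right. C2 has two neighbours on the left and four on the right: Cl9, Cl7, C1 and C8. In the product, C8 has C1, C2 and one hydrogen as its neighbours, and C1 has C8, C2 and the methylene carbon. Electronic energies in the gas phase are used throughout; the geometries come from B3LYP-D3(BJ)/def2-SVP and stay the same at both levels; each reaction energy is taken between the separate, relaxed molecules of the two sides. The reaction energy of this step is -73.0 kcal/mol at B3LYP-D3(BJ)/def2-SVP, -64.0 kcal/mol at B3LYP-D3(BJ)/def2-TZVP; the shift is +9.0 kcal/mol. Among the 239 steps counted for this class, the same change of level shifts the reaction energy by +8.1 kcal/mol in the median, by +6.8 kcal/mol to +9.2 kcal/mol in eight of ten; this step is among those counted and lies inside that span. With a further step of this class in hand, its reaction energy at B3LYP-D3(BJ)/def2-SVP plus 8.1 kcal/mol stands for the one at B3LYP-D3(BJ)/def2-TZVP, allowing 1.3 kcal/mol (how far the span above reaches from its median); it is the shift's spread that the margin measures: how near either level comes to the true value is another matter. On this step: -73.0 kcal/mol plus 8.1 kcal/mol gives -64.9 kcal/mol; the calculation at B3LYP-D3(BJ)/def2-TZVP has -64.0 kcal/mol, 0.9 kcal/mol away, inside the margin.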